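I read the drawing first: `CC(C)(C)[NH2+:6][BH3-:7].C[N:5]=[CH2:3]>>CC(C)(C)[NH:6][BH2:7].C[NH:5][CH3:3]`. N6 bears the tert-butyl group, B7 and two hydrogens, H6 among them. B7 bears three hydrogens, H7 among them. The formal charges are plus on N6 and minus on B7. On the other partner, N5 bears a methyl group and is double-bonded to C3, and C3 bears two hydrogens. Both products are drawn without charges.

Now I list what must change. H6 leaves N6 and goes to N5. H7 leaves B7 and goes to C3. So the H6-N5 and H7-C3 bonds form, while the H6-N6 and B7-H7 bonds break. C3-N5 drops to a single bond. I commit to that reading.

As drawn, from left to right, this step is a transfer of two hydrogens from an amine borane to an imine.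

Before any number, I take up the forecaster's reasoning on the barrier. The forecaster reasoned that the ring of moving atoms would be well organised. It reasoned that both hydrogens would move in a favourable direction. It thought that bending the bonds at boron and nitrogen would add cost. The tert-butyl group against the methyl on N5 should add cost too.

Then the energy of the step. The forecaster reasoned that nitrogen donating into the empty boron orbital would stabilise the boron product. It thought that trading the weak carbon-nitrogen double bond for two strong bonds to hydrogen would release energy. The step should therefore run clearly downhill.

How high is the saddle point? I fix the convention first. Energies are given in electronic energy at ωB97M-V/def2-TZVP//B3LYP-D3(BJ)/def2-SVP in the gas phase and a barrier is counted from the separated molecules, unless something else is named.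

The calculation places the saddle point at a barrier of 12.5 kcal/mol above the separated molecules, in electronic energy at ωB97M-V/def2-TZVP//B3LYP-D3(BJ)/def2-SVP in the gas phase. The blind forecast of 20.0 kcal/mol for the barrier in electronic energy above the separated molecules at ωB97M-V/def2-TZVP//B3LYP-D3(BJ)/def2-SVP in the gas phase was 7.5 kcal/mol too high.

I leave the bare electronic energy and go rung by rung. The first rung is a barrier of 11.1 kcal/mol above the separated molecules, in electronic energy with zero-point energy at ωB97M-V/def2-TZVP//B3LYP-D3(BJ)/def2-SVP in the gas phase.

The enthalpy of activation is the heat content of the saddle point minus that of the starting molecules, at constant pressure. That rung brings a barrier of 10.3 kcal/mol above the separated molecules, in enthalpy at ωB97M-V/def2-TZVP//B3LYP-D3(BJ)/def2-SVP in the gas phase.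

The next rung is a barrier of 23.3 kcal/mol above the separated molecules, in free energy (harmonic, 1 atm) at ωB97M-V/def2-TZVP//B3LYP-D3(BJ)/def2-SVP in the gas phase. Going from electronic energy to free energy (harmonic, 1 atm) at B3LYP-D3(BJ)/def2-SVP in the gas phase raises the barrier, counted from the separated molecules, by 10.8 kcal/mol. The low modes get their own treatment in a barrier of 23.6 kcal/mol above the separated molecules, in free energy (low modes after Grimme, 1 atm) at ωB97M-V/def2-TZVP//B3LYP-D3(BJ)/def2-SVP in the gas phase. A change of standard state brings a barrier of 21.4 kcal/mol above the separated molecules, in free energy (harmonic, 1 M) at ωB97M-V/def2-TZVP//B3LYP-D3(BJ)/def2-SVP in the gas phase. With both changes I arrive at a barrier of 21.7 kcal/mol above the separated molecules, in free energy (low modes after Grimme, 1 M) at ωB97M-V/def2-TZVP//B3LYP-D3(BJ)/def2-SVP in the gas phase.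

Now the zero. So far I have counted from the separated molecules. The two partners can also sit together first, and that gives a second starting point. From there I read a barrier of 22.9 kcal/mol above the complex of the two partners, in electronic energy at ωB97M-V/def2-TZVP//B3LYP-D3(BJ)/def2-SVP in the gas phase. The same start carries a barrier of 22.6 kcal/mol above the complex of the two partners, in free energy (harmonic, 1 atm) at ωB97M-V/def2-TZVP//B3LYP-D3(BJ)/def2-SVP in the gas phase. Counted from the complex of the two partners the barrier in electronic energy at B3LYP-D3(BJ)/def2-SVP in the gas phase is 13.6 kcal/mol higher than counted from the separated molecules. One caution: in a basis of this size each partner borrows the other's basis functions once the two are close, which lowers the complex and the transition state by a few kcal/mol against the separated molecules (basis-set superposition).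

Where does the step lead? The calculation finds a reaction energy of -28.2 kcal/mol between the separate, relaxed molecules of the two sides, in electronic energy at ωB97M-V/def2-TZVP//B3LYP-D3(BJ)/def2-SVP in the gas phase. The blind forecast of -26.0 kcal/mol for the reaction energy in electronic energy between the separate, relaxed molecules of the two sides at ωB97M-V/def2-TZVP//B3LYP-D3(BJ)/def2-SVP in the gas phase was 2.2 kcal/mol too high. The path has a reaction energy of -21.7 kcal/mol between the minima at the two ends of the path, in electronic energy at ωB97M-V/def2-TZVP//B3LYP-D3(BJ)/def2-SVP in the gas phase. I also have a reaction energy of -21.3 kcal/mol between the minima at the two ends of the path, in electronic energy at B3LYP-D3(BJ)/def2-SVP in the gas phase.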